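`O=[C:1]1[CH:9]=[C:8](C(F)(F)F)[C@H:5]1c1ccco1`

Which of the two alkene geometries at C8-C5 does the ring opening of `O=[C:1]1[CH:9]=[C:8](C(F)(F)F)[C@H:5]1c1ccco1` reach over the lower barrier, and how do the two transition states compare?

Start with the groups as drawn. C1 carries the carbonyl oxygen. C5 bears one hydrogen and the furyl group. C8 stands next to C5 and bears the trifluoromethyl group. C9 bears a hydrogen and is joined to C8 by the drawn double bond. C1 is bonded to both C9 and C5, so the ring closes. The molecule as drawn holds a four-membered ring, with the furyl ring attached to it.

As a convention for the bonds, the bond orders are of Wiberg's kind, in the IAO basis, at B3LYP-D3(BJ)/def2-SVP. The product side shows what must change. C1-C5 breaks. C1-C9 rises to a double bond, and C1 ends as the central carbon of a ketene. C8-C5 rises to a double bond, and C9-C8 drops to a single bond. Both paths make these same changes. One path ends in the Z-alkene `O=C=C/C(=C/c1ccco1)C(F)(F)F`, the other in the E-alkene `O=C=C/C(=C\c1ccco1)C(F)(F)F`.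

The forecaster pictured the furyl group on C5 swinging outward on the Z-alkene path and inward, toward the ketene, on the E-alkene path. It reasoned that a furyl group would prefer to rotate outward. The forecaster argued that inward rotation would push the filled orbitals of the furyl group against the electrons of the breaking C1-C5 bond. Inward rotation should also bring the flat furyl ring near the forming ketene at a cost in energy. The forecaster expected that the Z-alkene path would have the lower barrier. It expected the gap to be set by the donor character of the furyl group and to be partly offset by its nearness to the trifluoromethyl group.

Barriers are counted from the minimum at the reactant end of the path; unless something else is named they are given in electronic energy, in the gas phase, at ωB97M-V/def2-TZVP//B3LYP-D3(BJ)/def2-SVP. On the order of the two barriers, the blind forecast that the Z-alkene path would have the lower barrier holds: the barrier in electronic energy above the minimum at the reactant end of the path at ωB97M-V/def2-TZVP//B3LYP-D3(BJ)/def2-SVP in the gas phase on the E-alkene path, 28.8 kcal/mol, is higher than that on the Z-alkene path, 24.0 kcal/mol. The blind forecast of 3.0 kcal/mol for the gap by which the Z-alkene path would lie below the other, both barriers taken in electronic energy above the minimum at the reactant end of the path at ωB97M-V/def2-TZVP//B3LYP-D3(BJ)/def2-SVP in the gas phase, came out 1.8 kcal/mol too small, which counts as a hit.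

In the calculation, the barrier in electronic energy above the minimum at the reactant end of the path at ωB97M-V/def2-TZVP//B3LYP-D3(BJ)/def2-SVP in the gas phase of the E-alkene path lies 4.8 kcal/mol above that of the Z-alkene path. The Z-alkene path is favoured over the E-alkene path, of the paths computed.

The next question is the shape of the two saddle points, where C1-C5 is the bond in the act of breaking. Side by side, C1-C5 at the E-alkene transition state, 2.14 Å, is longer than that bond at the Z-alkene transition state, 2.09 Å. On position along the path, the transition state is central in both paths.

The two ends of the paths come next, with both product alkenes reached from the same reactant. The reaction energy in electronic energy between the minima at the two ends of the path at ωB97M-V/def2-TZVP//B3LYP-D3(BJ)/def2-SVP in the gas phase on the Z-alkene path, -2.4 kcal/mol, is higher than that on the E-alkene path, -7.7 kcal/mol.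

The barriers can also be taken at the level of the geometry optimisation. The Z-alkene path then has a barrier on the Z-alkene path of 18.9 kcal/mol in electronic energy above the minimum at the reactant end of the path at B3LYP-D3(BJ)/def2-SVP in the gas phase. The E-alkene path then has a barrier on the E-alkene path of 24.6 kcal/mol in electronic energy above the minimum at the reactant end of the path at B3LYP-D3(BJ)/def2-SVP in the gas phase.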